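Let me start with what the forecaster had in front of it and what it lacked. It could see the drawn structures, the bonds that change, the level of theory, the medium and the question asked. It could see no number from any calculation, so put yourselves in that seat before we open the results.

With its atoms labelled, the reaction runs `CS(=O)(=O)[N:1]=[N+:9]=[N-:5].c1ccc([C:7]#[CH:3])nc1>>CS(=O)(=O)[n:1]1[n:9][n:5][c:7](-c2ccccn2)[cH:3]1`.

As drawn, from left to right, this step is a 1,3-dipolar cycloaddition of an azide to an alkyne.

Partner A is `CS(=O)(=O)[N:1]=[N+:9]=[N-:5]`, which bears N1, N5 and N9, and partner B is `[CH:3]#[C:7]c1ccccn1`, which bears C3 and C7.

Read the labels with me. N1 carries the methanesulfonyl group, N5 is the terminal nitrogen at the other end of the azide chain, and N9 stands between them. On the alkyne, C3 carries the hydrogen and C7 carries the pyridine ring. Two bonds form, N1-C3 and N5-C7, and a ring of five atoms closes, made up of N1, N9, N5, C7 and C3. All of this you can take from the drawing.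

What would you make of it with no computer at hand? The forecaster reasoned that the methanesulfonyl group would draw electron density out of the azide. N5 was thought to be the most electrophilic end of the azide. The pyridine ring on C7 should help that carbon through the electronic reorganisation. The forecaster concluded that N5-C7 should be the shorter of the two forming bonds at the transition state, and that N1-C3 should be the longer one. How high would the barrier be? The forecaster expected the pull of the sulfonyl group to ease the climb. And the look of the transition state? The forecaster reasoned that both bonds should still be long at that point, and that the new ring should be only starting to form. A strongly exothermic step should then pass through an early transition state.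

Now leave the forecast and open the calculation. Energies come first, under one convention: unless something else is named, barriers are counted from the separated molecules and given in electronic energy with zero-point energy, in the gas phase, at M06-2X/def2-TZVP//B3LYP-D3(BJ)/def2-SVP. What does the whole step amount to in energy? The calculation arrives at a reaction energy that comes to -62.9 kcal/mol in electronic energy with zero-point energy between the separate, relaxed molecules of the two sides at M06-2X/def2-TZVP//B3LYP-D3(BJ)/def2-SVP in the gas phase. And the barrier? On the geometries optimised at B3LYP-D3(BJ)/def2-SVP, the saddle point's and those of the minima on both sides, the barrier in electronic energy with zero-point energy above the separated molecules in the gas phase comes to 15.3 kcal/mol at B3LYP-D3(BJ)/def2-SVP, 18.4 kcal/mol at B3LYP-D3(BJ)/def2-TZVP, 18.8 kcal/mol at M06-2X/6-31G(d), 22.7 kcal/mol at ωB97X-D/def2-TZVP and 23.1 kcal/mol at M06-2X/def2-TZVP. The blind forecast of 18.5 kcal/mol for the barrier in electronic energy with zero-point energy above the separated molecules at M06-2X/def2-TZVP//B3LYP-D3(BJ)/def2-SVP in the gas phase came out 4.6 kcal/mol too low.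

Which frontier orbitals face each other across the narrower gap? Look at the alkyne's occupied orbital and the azide's empty one: the calculation places the HOMO of partner B at -6.9 eV at B3LYP-D3(BJ)/def2-SVP and the LUMO of partner A at -2.1 eV at B3LYP-D3(BJ)/def2-SVP. The gap from the HOMO of partner B to the LUMO of partner A at B3LYP-D3(BJ)/def2-SVP, 4.8 eV, is smaller than the gap from the HOMO of partner A to the LUMO of partner B at B3LYP-D3(BJ)/def2-SVP, 6.8 eV.

Now go to the saddle point itself. Its structure carries a single imaginary frequency of 434i cm-1. The reacting atoms form a ring of five atoms there. Take the bond to the sulfonylated nitrogen: the optimised structure has an N1-C3 distance of 2.09 Å at the transition state. The forecast of 2.30 Å for N1-C3 came out 0.21 Å too long. Cross to the other side of the ring, where the optimised geometry shows an N5-C7 distance of 2.27 Å. The forecast of 2.15 Å for N5-C7 came out 0.12 Å too short, which counts as a hit. Put the two side by side: N1-C3 at the transition state, 2.09 Å, is shorter than N5-C7, 2.27 Å. The forecast that N5-C7 would be the shorter forming bond does not hold. For scale, compare an N1-C3 distance of 1.36 Å at the product end of the path and an N5-C7 distance of 1.38 Å. How is the motion of the saddle point shared out? N1-C3 makes up 46% of the stretching of the two forming bonds in the imaginary mode, and N5-C7 makes up 54% of the stretching of the two forming bonds in the imaginary mode.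

Distances are one measure, and bond orders and charges are others: charges are IAO charges and bond orders are Wiberg bond orders in the IAO basis, at B3LYP-D3(BJ)/def2-SVP. The new bonds stand at an N1-C3 bond order of 0.32 at the transition state and an N5-C7 bond order of 0.27. In the old skeleton you find an N1-N9 bond order of 1.38, an N9-N5 bond order of 2.19 and a C3-C7 bond order of 2.49. How much charge has passed between the molecules at that point? The calculation assigns a net charge of -0.01 e on partner A at the transition state and a net charge of 0.01 e on partner B at the transition state. Along the path the bonds change in one stage.

How far have the forming bonds come, then? N1-C3 has covered 26% of the way to its product bond order at the transition state, and N5-C7 has covered 21% of the way to its product bond order. Set against each other, at the transition state, N1-C3 and N5-C7 are about equally far along. The two forming bonds have made 23% of their change in bond order on average at the transition state. The blind forecast that the transition state would be early holds: the transition state is early.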